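`CO[c:6]1oc(=O)[cH:3][cH:9][cH:8]1.CS[C:2]#[CH:5]>>CO[C@@:6]12OC(=O)[C@@H:3]([CH:9]=[CH:8]1)[CH:5]=[C:2]2SC`

`O=c1o[c:6](C(F)(F)F)[cH:8][cH:9][cH:3]1.CS[C:2]#[CH:5]>>CS[C:2]1=[CH:5][C@@H:3]2C(=O)O[C@@:6]1(C(F)(F)F)[CH:8]=[CH:9]2`

The two reactions drawn here belong to one class: read from left to right, each is a Diels-Alder reaction of a 2-pyrone with an alkyne.

Same in the methoxy member and the trifluoromethyl member: the alkyne partner, the pyrone ring and the atoms that react. The alkyne is terminal, with a hydrogen on C5 and a methylthio group on C2, its sulfur bonded directly to C2. The pyrone is a six-membered ring of five carbons and one oxygen, with a carbonyl group beside that ring oxygen. Its four-carbon diene runs C3, C9, C8, C6: C3 is bonded to the carbonyl carbon, and C6 to the ring oxygen. Two bonds form, C3-C5 and C6-C2, and the drawing shows none breaking. C5-C2 is a triple bond in the alkyne and a double bond in the product. In the ring, C3-C9 drops to a single bond, C8-C6 drops to a single bond, and C9-C8 rises to a double bond. The changed group sits on C6, an atom that gains a bond: the methoxy member has a methoxy group there, attached through its oxygen, and the trifluoromethyl member has a trifluoromethyl group, attached through its carbon. Each product is a bicycle with bridgeheads C3 and C6, linked by three two-atom bridges: the C9-C8 alkene, the C5-C2 alkene with the methylthio group on C2, and the lactone unit of ring oxygen and carbonyl carbon.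

At 1.0 kcal/mol or less a gap counts as too close to call; the two barriers have one kind of zero: the separated molecules; both levels are asked on one set of geometries, optimised at B3LYP-D3(BJ)/def2-SVP; the barriers are told in electronic energy, in the gas phase.

The barriers at B3LYP-D3(BJ)/def2-SVP are 15.9 kcal/mol for the methoxy member and 17.5 kcal/mol for the trifluoromethyl member; between the two lies a gap of 1.6 kcal/mol, the methoxy member being the lower.

At ωB97M-V/def2-TZVP one finds a barrier of 20.3 kcal/mol for the methoxy member and of 22.4 kcal/mol for the trifluoromethyl member; the gap is 2.1 kcal/mol, and the lower barrier is the methoxy member's.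

The change from B3LYP-D3(BJ)/def2-SVP to ωB97M-V/def2-TZVP moves the methoxy member's barrier by +4.4 kcal/mol and the trifluoromethyl member's by +4.9 kcal/mol; taken as the trifluoromethyl member's barrier less the methoxy member's, the gap is +1.6 kcal/mol at B3LYP-D3(BJ)/def2-SVP and +2.1 kcal/mol at ωB97M-V/def2-TZVP, a move of 0.5 kcal/mol.

Over 533 counted pairs, made of 315 reactions of this class, by size, the median move is 4.6 kcal/mol for a barrier and 0.6 kcal/mol for a gap, and eight gaps of ten move by 1.4 kcal/mol or less; counted over the 344 pairs whose gap is called at B3LYP-D3(BJ)/def2-SVP: the same order at ωB97M-V/def2-TZVP in 251, the other order in 14, too close to call in 79; this pair is among those counted.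

With a further pair of the class in view, the gap at ωB97M-V/def2-TZVP is estimated as the gap at B3LYP-D3(BJ)/def2-SVP, plus or minus 1.4 kcal/mol in eight cases of ten; a single barrier is another matter: its median move, 4.6 kcal/mol, is at least twice the gap's, 0.6 kcal/mol; the 1.4 kcal/mol comes from the spread of the gaps' moves and holds nothing of the error of either level.

This pair's own move of the gap, 0.5 kcal/mol, lies within the 1.4 kcal/mol of eight in ten; the order of the two holds, with the methoxy member the lower at B3LYP-D3(BJ)/def2-SVP as at ωB97M-V/def2-TZVP.

How often such an estimate holds was counted on some computed cases of the class; for further cases it may hold less often.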